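`O=[c:6]1[o:1][c:7](-c2cccc(-c3ccccc3F)c2)[n:8][s:4]1`

Which bonds have to break? C7-O1 and S4-C6, in the step `O=[c:6]1[o:1][c:7](-c2cccc(-c3ccccc3F)c2)[n:8][s:4]1>>O=[C:6]=[O:1].Fc1ccccc1-c1cccc([C:7]#[N+:8][S-:4])c1`.

The step drawn here, read from left to right, is a loss of carbon dioxide from a 1,3,4-oxathiazol-2-one to a nitrile sulfide.

What is the molecule on the left? The reactant `O=[c:6]1[o:1][c:7](-c2cccc(-c3ccccc3F)c2)[n:8][s:4]1` holds a five-membered ring with three heteroatoms in it. Starting from the carbonyl carbon C6, the ring runs through the oxygen O1, the carbon C7, the nitrogen N8 and the sulfur S4, and S4 closes back onto C6.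

What sits on that ring? C6 carries an unlabelled oxygen outside the ring, through a double bond. C7 carries a benzene ring. That benzene ring holds a second benzene ring in the meta position relative to C7, and the second ring has a fluorine on the carbon next to the bond between the two rings.

How does the ring come apart? C7-O1 and S4-C6 are the two links between the atoms C6 and O1 on one hand and the atoms C7, N8 and S4 on the other.

What stands on the right? Two separate molecules. One is carbon dioxide, `O=[C:6]=[O:1]`, in which C6 holds O1 and the unlabelled oxygen. The other is the nitrile sulfide `Fc1ccccc1-c1cccc([C:7]#[N+:8][S-:4])c1`, an open chain of C7, N8 and S4 with the fluorinated biaryl group on C7. N8 has a formal positive charge and S4 a formal negative charge.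

Which bonds are new? No bond on the right joins two atoms that were apart on the left. C6-O1 rises to a double bond. C7-N8 is drawn as a double bond in the ring and as a triple bond in the chain.

Reaction energies are differences between the separate, relaxed molecules of the two sides; the energies are electronic, in the gas phase; only the level of the energy changes: the geometries are those of B3LYP-D3(BJ)/def2-SVP. This step's reaction energy is 9.9 kcal/mol at B3LYP/def2-SVP and 14.8 kcal/mol at B3LYP-D3(BJ)/def2-SVP, a shift of +4.9 kcal/mol. For this class (261 counted steps), the median shift is +4.8 kcal/mol, with eight of ten between +4.5 kcal/mol and +5.3 kcal/mol; this step is among those counted and lies inside that span. For a further step of this class, add 4.8 kcal/mol to the value at B3LYP/def2-SVP, and the result estimates its reaction energy at B3LYP-D3(BJ)/def2-SVP; the margin is 0.5 kcal/mol, as far as that span reaches from the median; such a margin covers the move from one level to the other and says nothing of the error left at the second. This step by the rule: 9.9 kcal/mol plus 4.8 kcal/mol comes to 14.7 kcal/mol; the value computed at B3LYP-D3(BJ)/def2-SVP is 14.8 kcal/mol; 0.1 kcal/mol apart, inside the margin.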